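For the step `C=[C:8]=[CH:3]C.C[CH2:2][C:5](=O)O>>C=[C:8]([C@@H:3](C)[C:5](=O)O)[CH2:2]C`, how high is the barrier, how long are the changing bonds at the transition state, and where on the path does that transition state lie?

The forecaster thought of one step, a carbon-carbon single bond of one molecule adding across a double bond of the other. Partner A is `C[CH2:2][C:5](=O)O`, which bears C2 and C5, and partner B is `C=[C:8]=[CH:3]C`, which bears C3 and C8. In the drawn structures two bonds form, C2-C8 and C5-C3, while C2-C5 breaks and C3-C8 drops to a single bond. The reacting atoms C2, C5, C3 and C8 make a ring of four atoms at the transition state. C2 is a methylene carbon that carries a methyl group, C5 is the carboxyl carbon, C8 is the central carbon of the two cumulated double bonds, and C3 is the end carbon of those double bonds that carries a methyl group.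

The forecaster reasoned that such a four-centre addition would have no favourable orbital overlap. It reasoned that the barrier should therefore lie above anything seen in allowed cycloadditions. The forecaster judged that the substituents would do little to help. It thought that C2 would offer no stabilisation to developing carbanion or radical character, and that the oxygens on C5 would be poorly arranged to assist the bond breaking. The forecaster expected both forming bonds to be long and roughly comparable. It expected C2-C8 to be somewhat the longer, since the four-centre geometry should force a stretched, asynchronous arrangement. The forecaster reasoned that passing to an ordinary alkene should release energy, and that this should pull the transition state toward the reactants only somewhat. It concluded that the transition state would stand near the middle of the path.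

The optimised saddle point has a C2-C8 distance of 2.31 Å at the transition state. The forecast of 2.25 Å for C2-C8 is 0.06 Å shorter than the calculated value and counts as a hit. The other forming bond has a C5-C3 distance of 1.63 Å. The forecast of 2.10 Å for C5-C3 is 0.47 Å longer than the calculated value. The breaking bond begins with a C2-C5 distance of 1.51 Å at the reactant end of the path and stands at a C2-C5 distance of 1.81 Å at the transition state.

Bond orders are Wiberg bond orders in the IAO basis and charges are IAO charges, at B3LYP-D3(BJ)/def2-SVP. The saddle point carries a C2-C8 bond order of 0.22 at the transition state, a C5-C3 bond order of 0.73 and a C2-C5 bond order of 0.62. Next to these stands a C3-C8 bond order of 1.17. In terms of progress, C5-C3 has made 76% of its change in bond order, while C2-C8 has made 21% of its change in bond order. C2-C5 has made 36% of its change in bond order. On average the three forming and breaking bonds stand at 45% of their change in bond order. As to where the saddle point lies, the blind forecast that the transition state would be central holds: the saddle point is central.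

The height of the barrier remains. Energies are given in electronic energy at ωB97M-V/def2-TZVP//B3LYP-D3(BJ)/def2-SVP in the gas phase, unless something else is named, and a barrier is counted from the separated molecules. The cost of distortion comes first, and the electronic distortion energy of partner B at B3LYP-D3(BJ)/def2-SVP in the gas phase, 19.1 kcal/mol, is smaller than that of partner A, 65.8 kcal/mol. Next comes an electronic interaction energy of 1.1 kcal/mol between the two distorted partners at the transition state at B3LYP-D3(BJ)/def2-SVP in the gas phase. The 65.8 kcal/mol of electronic energy to distort partner A, the 19.1 kcal/mol of electronic energy to distort partner B and the electronic interaction energy of 1.1 kcal/mol between them add up to the barrier of 86.0 kcal/mol in electronic energy above the separated molecules at B3LYP-D3(BJ)/def2-SVP in the gas phase. For the climb itself, the barrier in electronic energy above the separated molecules in the gas phase, always with the saddle point and the minima on both sides as optimised at B3LYP-D3(BJ)/def2-SVP, comes to 86.0 kcal/mol at B3LYP-D3(BJ)/def2-SVP, 89.1 kcal/mol at M06-2X/def2-TZVP and 88.3 kcal/mol at ωB97M-V/def2-TZVP. The blind forecast of 85.0 kcal/mol for the barrier in electronic energy above the separated molecules at ωB97M-V/def2-TZVP//B3LYP-D3(BJ)/def2-SVP in the gas phase lies 3.3 kcal/mol under the calculated value.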